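Two bonds have to break in `COC(=O)O[C:4]1=[CH:2][C@H:9](c2ccccc2)[N:3]=[N:8][CH2:1]1>>COC(=O)O[C:4](/[CH:2]=[CH:9]\c1ccccc1)=[CH2:1].[N:3]#[N:8]`: C9-N3 and C1-N8. None has to be made between atoms that stand apart as drawn, and every other change falls on a bond already in the ring.

What does that ring look like? It has six atoms, in the order C4, C2, C9, N3, N8, C1, and C1 closes back onto C4. C4 carries the methyl carbonate group through an oxygen atom and is joined to C2 by a double bond. C9 carries the phenyl ring and one hydrogen, and C1 is a methylene carbon. The two nitrogen atoms are joined to each other by a double bond, with N3 bonded to C9 and N8 bonded to C1.

What leaves? Once C9-N3 and C1-N8 are cut, N3 and N8 are bonded to each other alone and go off as `[N:3]#[N:8]`. N8-N3, a double bond as drawn, ends as the triple bond of dinitrogen.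

What remains of the carbon atoms? They stay as an open chain, C1, C4, C2, C9. C4-C1 rises to a double bond, C9-C2 rises to a double bond, and C2-C4 drops to a single bond. The product is the diene `[CH2:1]=[C:4](/[CH:2]=[CH:9]\c1ccccc1)OC(=O)OC`, with a methylene end at C1, the methyl carbonate group still on C4 and the phenyl ring still on C9. All six bonds of the ring change in this one step.

What becomes of the stereocentre? C9 is a stereocentre in the ring and is none in the diene. The double bond C9-C2 is drawn with the phenyl ring and C4 cis to each other.

How high is the saddle point between the ring and its two fragments?

No structure was relaxed in a solvent: each number there rests on single points at the gas-phase geometries and is set against the gas phase; energies are electronic, at B3LYP-D3(BJ)/def2-SVP, the barrier counted from the minimum at the reactant end of the path; 0.5 kcal/mol or less counts as about the same.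

The calculation gives this loss of dinitrogen a barrier of 9.9 kcal/mol in the gas phase.

For acetonitrile, the conductor-like model raises the barrier by 1.8 kcal/mol; SMD raises it by 2.4 kcal/mol.

For toluene, the conductor-like model raises the barrier by 1.0 kcal/mol; SMD raises it by 1.2 kcal/mol.

Acetonitrile leaves the barrier 0.8 kcal/mol above where toluene leaves it, both in the conductor-like model.

Charges are IAO charges.

The labelled atoms are the six ring atoms as drawn, the carbons C1, C2, C4 and C9 and the nitrogens N3 and N8; C9-N3 and C1-N8 break, C9-C2 and C4-C1 rise to double bonds, C2-C4 drops to a single bond and N8-N3 ends as a triple bond.

At the transition state the labelled atoms bear about as much charge, signs aside, as at the reactant end of the path.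

Take 100 steps computed alike whose labelled atoms bear about as much charge, signs aside, at the transition state: acetonitrile in the conductor-like model lowers the barrier in 46 of them, leaves it about the same in 36 and raises it in 18; this step is among the 18 with the higher barrier; in SMD acetonitrile raises this step's barrier.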